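The bond that has to break in `CC(C)[C@H:7]1[CH2:4][C:8](C(F)(F)F)=[N:3]1>>CC(C)/[CH:7]=[N:3]\[C:8](C(F)(F)F)=[CH2:4]` is C4-C7, and no bond has to be made between atoms that start apart. The rest is a reshuffle among the same atoms: C8-N3 drops to a single bond, C4-C8 rises to a double bond and N3-C7 rises to a double bond. The reactant `CC(C)[C@H:7]1[CH2:4][C:8](C(F)(F)F)=[N:3]1` is a four-membered ring holding one nitrogen. C8 carries the trifluoromethyl group and C7 the isopropyl group. The product `[CH2:4]=[C:8](/[N:3]=[CH:7]\C(C)C)C(F)(F)F` has no ring, just an open chain running from C7 through N3 and C8 to C4. As drawn, from left to right, this step is a four-electron ring opening of a 1-azetine.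

For a chemist planning around this compound, the question is plain: how high is the barrier? Yet one saddle point can be quoted as several figures. Does the figure move with the kind of energy? With the method? With a solvent around the molecule? And where does the step end relative to where it began?

Here the level is ωB97M-V/def2-TZVP//B3LYP-D3(BJ)/def2-SVP in the gas phase, energies are told in electronic energy and a barrier is measured from the reactant at its lowest located minimum, save where something else is named. The climb from the ring to the saddle point comes out as a barrier of 40.6 kcal/mol above the reactant at its lowest located minimum, in electronic energy at ωB97M-V/def2-TZVP//B3LYP-D3(BJ)/def2-SVP in the gas phase.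

Now the kinds of energy, one at a time. With the zero-point energy counted in, the climb comes to a barrier of 38.7 kcal/mol above the reactant at its lowest located minimum, in electronic energy with zero-point energy at ωB97M-V/def2-TZVP//B3LYP-D3(BJ)/def2-SVP in the gas phase. Enthalpy gives a barrier of 38.7 kcal/mol above the reactant at its lowest located minimum, in enthalpy at ωB97M-V/def2-TZVP//B3LYP-D3(BJ)/def2-SVP in the gas phase. The activation term that enters a rate equation is the gap between the reactant and the saddle point. The harmonic treatment puts it at a barrier of 38.3 kcal/mol above the reactant at its lowest located minimum, in free energy (harmonic, 1 atm) at ωB97M-V/def2-TZVP//B3LYP-D3(BJ)/def2-SVP in the gas phase. With the low modes handled separately, the calculation arrives at a barrier of 38.6 kcal/mol above the reactant at its lowest located minimum, in free energy (low modes after Grimme, 1 atm) at ωB97M-V/def2-TZVP//B3LYP-D3(BJ)/def2-SVP in the gas phase. Moving the standard state gives a barrier of 38.3 kcal/mol above the reactant at its lowest located minimum, in free energy (harmonic, 1 M) at ωB97M-V/def2-TZVP//B3LYP-D3(BJ)/def2-SVP in the gas phase, and with the low modes handled as before, a barrier of 38.6 kcal/mol above the reactant at its lowest located minimum, in free energy (low modes after Grimme, 1 M) at ωB97M-V/def2-TZVP//B3LYP-D3(BJ)/def2-SVP in the gas phase.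

Next, keep the geometries and change the method. The barrier in electronic energy above the reactant at its lowest located minimum in the gas phase, always with the saddle point and the minima on both sides as optimised at B3LYP-D3(BJ)/def2-SVP, comes to 37.3 kcal/mol at B3LYP-D3(BJ)/def2-SVP, 39.9 kcal/mol at PBE0-D3(BJ)/def2-TZVP, 42.1 kcal/mol at ωB97X-D/6-311+G(d,p), 41.9 kcal/mol at ωB97X-D/def2-TZVP and 40.6 kcal/mol at ωB97M-V/def2-TZVP. Set against the geometry's own level, from B3LYP-D3(BJ)/def2-SVP to PBE0-D3(BJ)/def2-TZVP//B3LYP-D3(BJ)/def2-SVP the barrier, counted from the reactant at its lowest located minimum, rises by 2.6 kcal/mol; both barriers are in electronic energy in the gas phase. On the same count, from B3LYP-D3(BJ)/def2-SVP to ωB97X-D/def2-TZVP//B3LYP-D3(BJ)/def2-SVP the barrier, counted from the reactant at its lowest located minimum, rises by 4.6 kcal/mol; both barriers are in electronic energy in the gas phase. Likewise, from B3LYP-D3(BJ)/def2-SVP to ωB97X-D/6-311+G(d,p)//B3LYP-D3(BJ)/def2-SVP the barrier, counted from the reactant at its lowest located minimum, rises by 4.8 kcal/mol; both barriers are in electronic energy in the gas phase.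

Last comes the surroundings, with two solvents, each in two continuum models. At B3LYP-D3(BJ)/def2-SVP, in electronic energy, a conductor-like polarizable continuum model of acetonitrile in place of the gas phase moves the barrier, counted from the reactant at its lowest located minimum, by 0.2 kcal/mol: the two values count as about the same. For the same solvent in its second model, at B3LYP-D3(BJ)/def2-SVP, in electronic energy, the SMD (solvation model based on density) continuum model of acetonitrile in place of the gas phase moves the barrier, counted from the reactant at its lowest located minimum, by 0.6 kcal/mol: the two values count as about the same. Turning to the other solvent, at B3LYP-D3(BJ)/def2-SVP, in electronic energy, a conductor-like polarizable continuum model of toluene in place of the gas phase moves the barrier, counted from the reactant at its lowest located minimum, by 0.1 kcal/mol: the two values count as about the same. In its second model, at B3LYP-D3(BJ)/def2-SVP, in electronic energy, the SMD (solvation model based on density) continuum model of toluene in place of the gas phase moves the barrier, counted from the reactant at its lowest located minimum, by 0.6 kcal/mol: the two values count as about the same.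

The step shows a -7.2 kcal/mol reaction energy between the minima at the two ends of the path, in electronic energy at B3LYP-D3(BJ)/def2-SVP in the gas phase. The same step shows a -2.9 kcal/mol reaction energy between the minima at the two ends of the path, in electronic energy at ωB97M-V/def2-TZVP//B3LYP-D3(BJ)/def2-SVP in the gas phase.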